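`C/[CH:2]=[CH:4]/[CH:1]=[CH:3]/Cl.CC(=O)OC[CH:6]=[O:8]`

The diene `C/[CH:2]=[CH:4]/[CH:1]=[CH:3]/Cl` ends in C2, which bears a methyl group, and C3, which bears a chlorine. Its partner is an aldehyde with carbonyl carbon C6 and oxygen O8. One change separates the two reactions: the group on C6 is acetoxymethyl in `CC(=O)OCC=O` and difluoromethyl in `O=CC(F)F`. That group stands directly on an atom that gains a bond. The acetoxymethyl case is drawn as `C/[CH:2]=[CH:4]/[CH:1]=[CH:3]/Cl.CC(=O)OC[CH:6]=[O:8]>>CC(=O)OC[C@H:6]1[C@@H:3](Cl)[CH:1]=[CH:4][C@@H:2](C)[O:8]1`, and the difluoromethyl case as `C/[CH:2]=[CH:4]/[CH:1]=[CH:3]/Cl.FC(F)[CH:6]=[O:8]>>C[C@@H:2]1[CH:4]=[CH:1][C@H:3](Cl)[C@H:6](C(F)F)[O:8]1`. C3-C6 and C2-O8 form in the same step. C6-O8 drops to a single bond, C1-C4 rises to a double bond, and C3-C1 and C4-C2 drop to single bonds.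

The forecaster reasoned that an aldehyde would be a poor partner unless its carbonyl were made electron-poor. The forecaster judged the decisive factor to be how strongly the group on C6 would pull electron density out of the carbon-oxygen double bond. Two fluorines one carbon away from the carbonyl should exert a strong inductive pull. The ester oxygen of the acetoxymethyl group should be a much weaker inductive withdrawer, and its ester carbonyl should be too remote to help. The forecaster expected the difluoromethyl member to have the lower barrier, and it guessed a size for the gap.

Unless the sentence names something else, read every energy as electronic energy at ωB97M-V/def2-TZVP on geometries from B3LYP-D3(BJ)/def2-SVP in the gas phase and every barrier as measured from the separated molecules. On the direction: the blind forecast that the difluoromethyl member would have the lower barrier holds: the barrier in electronic energy above the separated molecules at ωB97M-V/def2-TZVP//B3LYP-D3(BJ)/def2-SVP in the gas phase for the difluoromethyl member, 19.2 kcal/mol, is lower than that for the acetoxymethyl member, 20.4 kcal/mol. The blind forecast of 2.5 kcal/mol for the gap by which the difluoromethyl member would lie below the other, both barriers taken in electronic energy above the separated molecules at ωB97M-V/def2-TZVP//B3LYP-D3(BJ)/def2-SVP in the gas phase, came out 1.3 kcal/mol too large, which counts as a hit.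

Set side by side, the barrier in electronic energy above the separated molecules at ωB97M-V/def2-TZVP//B3LYP-D3(BJ)/def2-SVP in the gas phase of the acetoxymethyl member lies 1.2 kcal/mol above that of the difluoromethyl member. In each member the reacting atoms form a ring of six atoms at an endo transition state. The varied group stands on C6, and the inquiry opens at the bond formed there, C3-C6. The optimised structures have 2.03 Å for C3-C6 and 2.03 Å for C2-O8 at the transition state of the acetoxymethyl member, beside 2.02 Å for C3-C6 and 2.09 Å for C2-O8 at the transition state of the difluoromethyl member. For what comes next, bond orders are Wiberg bond orders in the IAO basis, at B3LYP-D3(BJ)/def2-SVP. The two members are about the same in the C3-C6 distance and the mean share of their change in bond order that the two forming bonds have made, all at the transition state. The other forming bond, C2-O8, joins the methyl-bearing carbon to the carbonyl oxygen. Here C2-O8 at the transition state of the difluoromethyl member, 2.09 Å, is longer than that bond at the transition state of the acetoxymethyl member, 2.03 Å. On how evenly the two forming bonds advance, the synchronicity at the transition state of the acetoxymethyl member, 0.86, is larger than that at the transition state of the difluoromethyl member, 0.79. The transition state is central in both members. Where the step ends, the reaction energy in electronic energy between the separate, relaxed molecules of the two sides at ωB97M-V/def2-TZVP//B3LYP-D3(BJ)/def2-SVP in the gas phase for the acetoxymethyl member, -30.0 kcal/mol, is higher than that for the difluoromethyl member, -34.5 kcal/mol.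

Which way does the C2-O8 distance at the transition state go with the barrier in this pair? In this pair the lower barrier in electronic energy above the separated molecules at ωB97M-V/def2-TZVP//B3LYP-D3(BJ)/def2-SVP in the gas phase goes with the longer C2-O8 distance at the transition state.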